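The nitrone `CC[N+:1](=[CH2:3])[O-:7]` carries an ethyl group on N1, the atom with the formal positive charge. O7 bears the formal negative charge, and C3 is a methylene end. The imine `COC[N:8]=[CH2:5]` carries a methoxymethyl group on its nitrogen N8, and C5 is its methylene end. The two molecules combine to give `CC[N:1]1[CH2:3][N:8](COC)[CH2:5][O:7]1`. The step drawn here, read from left to right, is a 1,3-dipolar cycloaddition of a nitrone to an imine. Two bonds form, C3-N8 and O7-C5. C3-N1 drops to a single bond, and N8-C5 drops to a single bond. The product is a ring of five atoms, running through N1, C3, N8, C5 and O7. The transition state in the calculation is exo, and its reacting atoms form a ring of five atoms.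

How high is this saddle point? Which kind of energy does a given number belong to, and from which starting point is it counted?

A first number needs a convention: unless something else is named, barriers are counted from the separated molecules and given in electronic energy, in the gas phase, at ωB97M-V/def2-TZVP//B3LYP-D3(BJ)/def2-SVP. On that footing the step has an 11.3 kcal/mol barrier at ωB97M-V/def2-TZVP//B3LYP-D3(BJ)/def2-SVP in the gas phase, in electronic energy, above the separated molecules.

The kinds of energy form a ladder, and each rung here keeps the same saddle point and the separated molecules as its zero. The first rung is zero-point energy, with a 13.2 kcal/mol barrier at ωB97M-V/def2-TZVP//B3LYP-D3(BJ)/def2-SVP in the gas phase, in electronic energy with zero-point energy, above the separated molecules. Enthalpy is the next rung, where the step has a 12.5 kcal/mol barrier at ωB97M-V/def2-TZVP//B3LYP-D3(BJ)/def2-SVP in the gas phase, in enthalpy, above the separated molecules. Free energy then gives a 25.8 kcal/mol barrier at ωB97M-V/def2-TZVP//B3LYP-D3(BJ)/def2-SVP in the gas phase, in free energy (harmonic, 1 atm), above the separated molecules.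

The treatment of low modes after Grimme places each vibration's entropy between that of a harmonic oscillator and that of a free rotor, the closer to the rotor the softer the vibration, while zero-point energy and enthalpy stay harmonic. With that treatment the step has a 26.4 kcal/mol barrier at ωB97M-V/def2-TZVP//B3LYP-D3(BJ)/def2-SVP in the gas phase, in free energy (low modes after Grimme, 1 atm), above the separated molecules. A change of standard state gives a 23.9 kcal/mol barrier at ωB97M-V/def2-TZVP//B3LYP-D3(BJ)/def2-SVP in the gas phase, in free energy (harmonic, 1 M), above the separated molecules for the harmonic treatment. The same change gives a 24.5 kcal/mol barrier at ωB97M-V/def2-TZVP//B3LYP-D3(BJ)/def2-SVP in the gas phase, in free energy (low modes after Grimme, 1 M), above the separated molecules for the treatment after Grimme.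

A second zero lies at the reactant end of the path, in the complex of the two partners. From that minimum the step has a 15.6 kcal/mol barrier at ωB97M-V/def2-TZVP//B3LYP-D3(BJ)/def2-SVP in the gas phase, in electronic energy, above the complex of the two partners. The free energy after Grimme, taken from the same complex, gives an 18.1 kcal/mol barrier at ωB97M-V/def2-TZVP//B3LYP-D3(BJ)/def2-SVP in the gas phase, in free energy (low modes after Grimme, 1 M), above the complex of the two partners. How far apart do the two zeros lie? Counted from the complex of the two partners the barrier in electronic energy at B3LYP-D3(BJ)/def2-SVP in the gas phase is 6.9 kcal/mol higher than counted from the separated molecules. The depth of the complex is no sharp number here: in a double-zeta basis close partners borrow each other's basis functions, and that lowers both the complex and the transition state by a few kcal/mol against the separated molecules.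

Where does the step lead? The step has a reaction energy of -16.5 kcal/mol at B3LYP-D3(BJ)/def2-SVP in the gas phase, in electronic energy, between the minima at the two ends of the path. It also has a reaction energy of -22.3 kcal/mol at ωB97M-V/def2-TZVP//B3LYP-D3(BJ)/def2-SVP in the gas phase, in electronic energy, between the minima at the two ends of the path.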